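How far have the two new ring bonds got by the time this pair of molecules stands at the top of the climb? The drawing to work from is `c1csc([C:9]#[N+:1][O-:4])c1.C[Se][CH:8]=[CH2:2]>>C[Se][C@@H:8]1[C:9](c2cccs2)=[N:1][O:4][CH2:2]1`.

The step drawn here, read from left to right, is a 1,3-dipolar cycloaddition of a nitrile oxide to an alkene. Partner A is `[O-:4][N+:1]#[C:9]c1cccs1`, which bears N1, O4 and C9, and partner B is `[CH2:2]=[CH:8][Se]C`, which bears C2 and C8.

Start with what the labels tell us. C9 carries the thiophene ring and is triple-bonded to N1, and N1 carries O4; the drawing puts a positive charge on N1 and a negative one on O4. Partner B is a simple two-carbon double bond: C8 carries the methylseleno group, and C2 is a bare methylene end.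

Two bonds form, C9-C8 and O4-C2. That closes a ring of five atoms: C8, C9, N1, O4 and C2. In the product C8-C2 drops to a single bond, and C9-N1 is drawn as a double bond where the starting drawing has a triple bond. The thiophene ring stays on C9 and the methylseleno group stays on C8, so both groups sit directly on atoms that react.

Before planning anything around this step, I want three answers. Does the path pass through a stopping place, or do the bonds change in a single run? How far has each bond come at the saddle point? Which partner gives electrons to the other?

The optimised saddle point has C9-C8 at 2.22 Å and O4-C2 at 2.27 Å at the transition state. The finished ring has C9-C8 measuring 1.51 Å at the product end of the path and O4-C2 measuring 1.44 Å. How much bonding is there across those stretched contacts? The bond orders are of Wiberg's kind, in the IAO basis and the charges are IAO charges, at B3LYP-D3(BJ)/def2-SVP. C9-C8 has covered 29% of the way to its product bond order at the transition state, and O4-C2 has covered 26% of the way to its product bond order. On average the two forming bonds stand at 28% of their change in bond order. The bonds of the starting molecules appear in the same structure with a bond order of 1.65 for C8-C2 and a bond order of 1.40 for O4-N1.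

That brings us to the shape of the path. Along the path the bonds change in one stage, and the saddle point is early. The calculation also finds a synchronicity of 0.95 at the transition state, and the structure has a single imaginary frequency of 423i cm-1.

Now the electrons. Looking at the frontier orbitals of the two partners, the gap from the HOMO of partner A to the LUMO of partner B at B3LYP-D3(BJ)/def2-SVP, 6.5 eV, is larger than the gap from the HOMO of partner B to the LUMO of partner A at B3LYP-D3(BJ)/def2-SVP, 4.0 eV.

What does all this cost? Unless the sentence names something else, read every energy as free energy (low modes after Grimme, 1 atm) at ωB97M-V/def2-TZVP on geometries from B3LYP-D3(BJ)/def2-SVP in the gas phase and every barrier as measured from the separated molecules. Reaching the saddle point takes a barrier that comes to 29.0 kcal/mol above the separated molecules, in free energy (low modes after Grimme, 1 atm) at ωB97M-V/def2-TZVP//B3LYP-D3(BJ)/def2-SVP in the gas phase. The step ends with a reaction energy of -33.1 kcal/mol between the separate, relaxed molecules of the two sides, in free energy (low modes after Grimme, 1 atm) at ωB97M-V/def2-TZVP//B3LYP-D3(BJ)/def2-SVP in the gas phase.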